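Notes to self on the loss of carbon dioxide from `[H]/N=[C:9](/[C:5]#[N:3])[O:4][CH:6]=O`. Start with what is drawn. C9 is the hub: it carries an imine nitrogen, the cyano group through C5, and the ester oxygen O4. O4 is joined to the formyl carbon C6, which holds a carbonyl oxygen and the hydrogen H6. The nitrile nitrogen N3 sits at the end of the cyano group, two bonds away from C9.

The products are `[H]/N=[c:9]1/[n:3][cH:5]1` and `O=[C:6]=[O:4]`. Reading the two sides against each other gives four drawn changes. C9-O4 breaks and C6-H6 breaks, which frees the carbon dioxide. C5-H6 forms, so the formyl hydrogen ends up on the former nitrile carbon. C9-N3 forms, so a three-membered ring of C9, C5 and N3 closes. The reacting atoms make a ring of six atoms at the transition state.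

What would one guess from the drawing alone? The forecaster reasoned that the imine nitrogen on C9 could steady positive charge growing there as O4 leaves, so it expected the stretching of C9-O4 to be the opening motion. It expected the move of H6 to C5 to come only once C9 had become short of electrons. The forecaster thought that ring closure by N3 would trail, since the nitrogen would have to swing back onto C9. The forecaster concluded that the transition state would be late, with the heavy bond-making still unfinished there. It pictured the descent as a second, ring-closing stage, so the path would run in two stages. The forecaster judged that the barrier should be steep, since the hydrogen transfer to a linear cyano group would be awkward and the only payoff would be carbon dioxide.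

Now the path itself. Two conventions before any number: energies are given in electronic energy at B3LYP-D3(BJ)/def2-SVP in the gas phase, unless something else is named, and a barrier is counted from the minimum at the reactant end of the path; and bond orders are Wiberg bond orders in the IAO basis.

The place to look is the pair of bonds to H6 and the carbon-oxygen bond at C9, with the distance from N3 to C9 as the fourth item: 25% into the stretch of the path in which the bonds change, the electronic energy at B3LYP-D3(BJ)/def2-SVP in the gas phase stands at 59.5 kcal/mol above the minimum at the reactant end of the path; C5-H6 is 1.40 Å long (bond order 0.37), C9-N3 is 2.41 Å long (0.09), C6-H6 is 1.32 Å long (0.51), C9-O4 is 1.89 Å long (0.46).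

Where does the saddle point sit from there? In the calculation, the transition state lies at 31% of the stretch of the path in which the bonds change. The climb comes out as a barrier of 62.6 kcal/mol in electronic energy above the minimum at the reactant end of the path at B3LYP-D3(BJ)/def2-SVP in the gas phase. On the same geometries the calculation gives a barrier of 72.9 kcal/mol in electronic energy above the minimum at the reactant end of the path at ωB97M-V/def2-TZVP//B3LYP-D3(BJ)/def2-SVP in the gas phase. On the height, the blind forecast of 55.0 kcal/mol for the barrier in electronic energy above the minimum at the reactant end of the path at B3LYP-D3(BJ)/def2-SVP in the gas phase came out 7.6 kcal/mol too low. On the position, the blind forecast that the transition state would be late does not hold: judged by how far the bond changes have come, the transition state is central.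

Past the saddle point the thing to watch is what remains to be done at N3, and how much is left of the two breaking bonds: 50% into the stretch of the path in which the bonds change, the electronic energy at B3LYP-D3(BJ)/def2-SVP in the gas phase stands at 54.0 kcal/mol above the minimum at the reactant end of the path; C5-H6 is 1.12 Å long (bond order 0.83), C9-N3 is 2.28 Å long (0.34), C6-H6 is 1.94 Å long (0.05), C9-O4 is 2.20 Å long (0.09).

Do the bonds change together or one after the other? For the ring closure the calculation is clear: along the path C9-O4 changes before C9-N3, and along the path C5-H6 changes before C9-N3. For the pair that the forecaster ranked, the blind forecast that C9-O4 would change before C5-H6 along the path has the numbers leaning its way: they put C9-O4 ahead, though not by enough on every measure for a firm call. On the shape of the path, the forecast that the path would run in two stages does not hold: along the path the bonds change in one stage.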